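`COC(=O)[N:2]=[N+:1]=[N-:8].O=C[CH:9]=[CH2:3]>>COC(=O)[N:2]1[N:1]=[N:8][C@@H:9](C=O)[CH2:3]1`

`COC(=O)[N:2]=[N+:1]=[N-:8].N#CC[CH:9]=[CH2:3]>>COC(=O)[N:2]1[N:1]=[N:8][C@H:9](CC#N)[CH2:3]1`

The two reactions shown share their class: either one, taken from left to right as drawn, is a 1,3-dipolar cycloaddition of an azide to an alkene.

The formyl member and the cyanomethyl member have the same azide on the left-hand side, a chain N2, N1, N8 with a methyl ester group on N2, and each pairs it with an alkene whose double bond joins the methylene end C3 to the substituted carbon C9. Each left-hand side holds two separate molecules; each right-hand side holds one, a five-membered ring of three nitrogen atoms and two carbon atoms. In both reactions two bonds form, N2-C3 and N8-C9, and the ring runs N2, N1, N8, C9, C3 and back to N2. C3-C9 drops to a single bond, and N2-N1 drops to a single bond. The formal positive charge on N1 and the formal negative charge on N8 are gone on the right-hand side. The one group that is changed stands on C9, an atom whose bonds change. In the formyl member it is the formyl group, its carbon bonded directly to C9. In the cyanomethyl member it is the cyanomethyl group, bonded to C9 through its methylene carbon, which places the cyano group one carbon away from C9. On the left-hand side this group sits on an alkene carbon, and on the right-hand side on the ring carbon bonded to N8.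

A difference of 1.0 kcal/mol or less is too close to call; above that, the lower reaction energy is the more negative or less positive one; in the solvent model no structure is relaxed again: reactants and products stand as optimised in the gas phase; the level B3LYP-D3(BJ)/def2-SVP and electronic energy are common to the four reaction energies; for both members the reaction energy is taken between the separate, relaxed molecules of the two sides, right-hand side less left-hand side.

For the reaction energy in the gas phase the calculation returns -25.8 kcal/mol for the formyl member and -29.6 kcal/mol for the cyanomethyl member: the cyanomethyl member is lower in reaction energy by 3.8 kcal/mol.

In a conductor-like polarizable continuum model of toluene the formyl member shows a reaction energy of -26.5 kcal/mol, the cyanomethyl member one of -31.0 kcal/mol; the cyanomethyl member's reaction energy is the lower of the two, by 4.5 kcal/mol.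

The cyanomethyl member's reaction energy less the formyl member's equals the energy of an exchange on paper, in which the cyanomethyl member's reaction runs forwards and the formyl member's backwards.

Putting the conductor-like model of toluene in place of the gas phase shifts the formyl member's reaction energy by -0.7 kcal/mol and the cyanomethyl member's by -1.4 kcal/mol; the difference was -3.8 kcal/mol and becomes -4.5 kcal/mol: a change of 0.7 kcal/mol.

For 837 counted pairs from 758 reactions of the class, a pair's difference changes by a median of 0.3 kcal/mol, against 0.5 kcal/mol for a reaction energy alone, both as sizes; in eight pairs out of ten the change is 0.7 kcal/mol or less; 574 pairs can be ranked in the gas phase, and in the conductor-like model of toluene the ranking is unchanged in 541, reversed in none and lost, as too close, in 33; this pair is one of the pairs counted for the class.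

Looking ahead to the next pair of this class, take the difference in the conductor-like model of toluene to be its value in the gas phase: within 0.7 kcal/mol of that value eight times out of ten; the lower member stays the lower in 541 of 574 pairs that can be ranked; for a single reaction energy the median shift is 0.5 kcal/mol: above a difference's 0.3 kcal/mol, yet under twice that; what is measured is the change of medium, not the error of the continuum model.

For this pair the rule is off by 0.7 kcal/mol, a miss within the 0.7 kcal/mol that covers eight pairs in ten; in the gas phase as in the conductor-like model of toluene, the lower reaction energy belongs to the cyanomethyl member.

How often such an estimate holds was counted on some computed cases of the class; for further cases it may hold less often.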